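Here is the case for today: `C[C@@H:9]1[CH:3]=[C:4](c2ccccc2Cl)[CH2:8][N:5]=[N:2]1>>C/[CH:9]=[CH:3]\[C:4](c1ccccc1Cl)=[CH2:8].[N:5]#[N:2]`. Which bonds have to be made and broken? Two bonds break, C9-N2 and C8-N5, and no bond forms between atoms that stood apart in the reactant. Now read the ring. You have six atoms in it: walk round from C9 to C3, on to C4, then C8, N5 and N2, and back to C9. C9 carries the methyl group and one hydrogen. C4 carries the aryl ring, with its chlorine on the carbon next to the point of attachment. C8 is a methylene group between C4 and N5. The ring has two double bonds as drawn, one between C3 and C4 and one between N5 and N2.

What becomes of the two nitrogens? N2 and N5 leave the ring bonded only to each other, and N5-N2 rises to a triple bond: the fragment is dinitrogen, `N#N`. And what remains of the ring? C9, C3, C4 and C8 stay joined as an open chain of four carbons. C9-C3 rises to a double bond, C4-C8 rises to a double bond, and C3-C4 drops to a single bond. You end with the diene `[CH2:8]=[C:4](/[CH:3]=[CH:9]\C)c1ccccc1Cl`, with the methyl group on C9, a methylene end at C8 and the aryl ring on C4. Do any hydrogens change places? None does: C9 and C3 keep one each and C8 keeps two. The methyl group and the aryl ring have no bond on the list of changes. What about the stereocentre? C9 is the one stereocentre in `C[C@@H]1C=C(c2ccccc2Cl)CN=N1`; in the diene it is a carbon of a double bond, so the stereocentre is gone.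

How high is the barrier to all of this? Energies are electronic, at B3LYP-D3(BJ)/def2-SVP; the barrier is counted from the minimum at the reactant end of the path; each number in a solvent rests on single points at the gas-phase geometries and is set against the gas phase; 0.5 kcal/mol or less counts as about the same. The calculation finds a barrier of 12.9 kcal/mol in the gas phase for this step. Acetonitrile raises the barrier by 2.0 kcal/mol in the conductor-like model and raises it by 2.6 kcal/mol in SMD. Toluene raises the barrier by 1.1 kcal/mol in the conductor-like model and raises it by 1.4 kcal/mol in SMD. In the conductor-like model the barrier comes out 0.9 kcal/mol higher in acetonitrile than in toluene. Charges are IAO charges. The labelled atoms are the ring carbons C9, C3, C4 and C8 and the ring nitrogens N5 and N2 as drawn: C9-N2 and C8-N5 break, C9-C3 and C4-C8 rise to double bonds, N5-N2 rises to a triple bond and C3-C4 drops to a single bond. At the transition state the labelled atoms bear about as much charge, signs aside, as at the reactant end of the path. In every 100 steps computed alike whose labelled atoms bear about as much charge, signs aside, at the transition state, acetonitrile in the conductor-like model lowers the barrier in 51, raises it in 16 and leaves it about the same in 33: this step belongs to the 16 with the higher barrier; in SMD acetonitrile raises this step's barrier.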